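How far along its path does the saddle point lie when this ring gives up carbon monoxide, and does this step go with the others of its class?

Let us begin with what the drawing carries at the reacting atoms: `C[C:6]1=[C:7]([N+](=O)[O-])[C:8](=[O:2])[C:5](=[O:9])[N:3]1C>>C/[C:6]([C:7]([N+](=O)[O-])=[C:8]=[O:2])=[N:3]\C.[C-:5]#[O+:9]`. N3 bears a methyl group, and so does C6. C7 bears a nitro group, and its two ring neighbours are C6 and the carbonyl carbon C8. C5 and C8 carry no carbon substituent outside the ring: C5 holds O9 as a carbonyl group, C8 holds O2 as another, and these two carbonyl carbons are bonded to each other. N3 is bonded to C5, so the nitrogen with its methyl group stands directly beside one of the carbonyl groups.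

As drawn, from left to right, this step is a loss of carbon monoxide from a pyrrole-2,3-dione to an imidoylketene.

Now let us walk through the change. The reactant `C[C:6]1=[C:7]([N+](=O)[O-])[C:8](=[O:2])[C:5](=[O:9])[N:3]1C` is a ring of five atoms; read from N3, it runs through C5, C8, C7 and C6 and back to N3. Two bonds break: N3-C5 and C5-C8. These are the two ring bonds of C5, so C5 leaves the ring with O9 and nothing else, as carbon monoxide, `[C-:5]#[O+:9]`. In that small product C5-O9 rises to a triple bond. No new bond forms between atoms that were apart in the reactant; the rest of the change lies in the bond orders of the chain left behind. That chain is the open molecule `C/[N:3]=[C:6](\C)[C:7](=[C:8]=[O:2])[N+](=O)[O-]`. In it N3-C6 rises to a double bond, C7-C6 drops to a single bond, and C8-C7 rises to a double bond. C8 now stands between C7 and O2, which makes up the ketene end. The nitro group stays on C7, and the two methyl groups stay on C6 and N3, at the two ends of the new carbon-nitrogen double bond. Every atom of the reactant is found in one of the two products, and one molecule has become two. The question for the path is how far N3-C5 and C5-C8 have come at the saddle point.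

How far a bond has come means the share that it has made of its change in Wiberg bond order between the path's two ends; energies are electronic, at B3LYP-D3(BJ)/def2-SVP, in the gas phase, counted from the minimum at the reactant end of the path. The barrier comes to 48.1 kcal/mol, the reaction energy to +38.1 kcal/mol. The saddle point in numbers: N3-C5 2.17 Å (bond order 0.26) and C5-C8 2.34 Å (bond order 0.20). At the saddle point the two breaking bonds have come 77% of their way on the mean; its class, 193 steps computed alike, has a median of 74%, with eight of ten from 72% to 77%: this step lies at the upper edge of that span, within a point of its end. Up to a reaction energy of +37.8 kcal/mol, their median, these steps make up the less uphill half, with saddle points at a median of 73%; the other half at 75%: in this class the bonds have come less far at the saddle points of the less uphill steps; this step is of the more uphill half. Its class beside two others computed alike, in the order of their median reaction energies; each gives that median and the median of how far the bonds have come at the saddle points: a 1,3-dipolar cycloaddition of a sulfine (a thiocarbonyl oxide) to an alkyne, 656 steps: -56.8 kcal/mol, 30%; a 4 pi electrocyclic ring closure of a pentadienyl cation, 185 steps: -20.9 kcal/mol, 29%; this step's class, 193 steps: +37.8 kcal/mol, 74%. In this step's class the bonds have come within 3 points of the class's median in eight of ten or more of the steps: so much to allow for on a next step of the class; less far the less uphill that next step is. On the same geometries the more reliable ωB97M-V/def2-TZVP gives this step a reaction energy of +29.5 kcal/mol. At ωB97M-V/def2-TZVP the median reaction energy for this step's class would be about +29 kcal/mol in place of +37.8 kcal/mol. At ωB97M-V/def2-TZVP the median reaction energy for the 1,3-dipolar cycloaddition of a sulfine to an alkyne would be about -49 kcal/mol in place of -56.8 kcal/mol.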